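The bonds that have to be made and broken are read from the labelled reaction: `CC[S:5]([CH2:4][CH3:8])=[N:2]C(=O)c1ccco1>>[CH2:8]=[CH2:4].CC[S:5][NH:2]C(=O)c1ccco1`. The step drawn here, read from left to right, is a syn elimination of a sulfilimine over five centres, the nitrogen taking the beta hydrogen, giving an alkene and a sulfenamide.

H8-N2 is the new bond on the product side, and H8-C8 and C4-S5 are gone. The reactant, `CC[S:5]([CH2:4][CH3:8])=[N:2]C(=O)c1ccco1`, has a sulfur atom, S5, that carries two ethyl groups and a double bond to N2. One of these ethyl groups is the reacting one: its methylene carbon, C4, is bonded to S5 and bears two hydrogens, and its methyl carbon, C8, bears H8 and two further hydrogens. N2 bears no hydrogen in the reactant; its one substituent beyond S5 is an acyl group, a carbonyl carbon joined to a furan ring at the ring carbon next to the ring oxygen. That furan ring has five ring atoms, four carbons and one oxygen. H8 passes from C8 to N2. C8-C4 rises to a double bond in the product ethene, `[CH2:8]=[CH2:4]`, which has two hydrogens on each carbon. In the other product, the sulfenamide `CC[S:5][NH:2]C(=O)c1ccco1`, S5 carries one ethyl group and a single bond to N2, and N2 carries the former H8 and the acyl group.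

All energies are electronic energies in the gas phase; the two levels differ in how the energy is computed, not in the structures: the geometries are those of B3LYP-D3(BJ)/def2-SVP; by reaction energy is meant the difference between the separate, relaxed molecules of the two sides. The reaction energy of this step is -1.7 kcal/mol at B3LYP-D3(BJ)/def2-SVP, 1.8 kcal/mol at B3LYP-D3(BJ)/def2-TZVP; the shift is +3.5 kcal/mol; so the reaction energy changes sign with the level. Within the class, over 95 counted steps, the median shift is +3.6 kcal/mol and eight of ten fall between +2.5 kcal/mol and +4.8 kcal/mol; this step, one of those counted, lies inside that span. Given a further step of the class, add 3.6 kcal/mol to the value at B3LYP-D3(BJ)/def2-SVP, and the result estimates that step's reaction energy at B3LYP-D3(BJ)/def2-TZVP, allowing 1.2 kcal/mol (how far that span reaches from its median); it is the shift's spread that the margin measures: how near either level comes to the true value is another matter. This step by the rule: -1.7 kcal/mol plus 3.6 kcal/mol comes to 1.9 kcal/mol; the value computed at B3LYP-D3(BJ)/def2-TZVP is 1.8 kcal/mol; the difference, 0.1 kcal/mol, is inside the margin; without the median shift the two values lie 3.5 kcal/mol apart.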